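The forecaster judged the left side of `C1C[N+:4]([O-:2])=[CH:8]C1.CN(C)C(=O)C[C:1]#[CH:5]>>CN(C)C(=O)C[C:1]1=[CH:5][C@@H:8]2CCC[N:4]2[O:2]1` to hold a reasonably reactive cyclic dipole and an alkyne with no strong activating group. The step drawn here, read from left to right, is a 1,3-dipolar cycloaddition of a nitrone to an alkyne. Partner A is `[O-:2][N+:4]1=[CH:8]CCC1`, which bears O2, N4 and C8, and partner B is `[CH:5]#[C:1]CC(=O)N(C)C`, which bears C1 and C5.

What can be read off the drawing alone? The five-membered ring of partner A carries the double bond C8-N4, with O2 on N4. In partner B, C5 is the terminal alkyne carbon and C1 is the internal one, which bears the methylene leading to the dimethylamide group. Two bonds must form, C8-C5 and O2-C1, and they close a new five-membered ring that shares the C8-N4 bond with the old one. C8-N4 drops to a single bond, and C5-C1 drops from a triple to a double bond. What has to be known beyond this is the shape of the saddle point and its cost.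

The forecaster expected C8-C5 to be the shorter of the two forming distances at the transition state, with O2-C1 somewhat longer. It reasoned that C8 carried the larger coefficient in the main orbital interaction and that the terminal C5 was open to approach. The forecaster inferred the height of the barrier from the pairing of that dipole with that alkyne. The forecaster judged that the transition state should stand central on the reaction coordinate. It reasoned from forming bonds that would still be long there and from a reaction that should be exothermic, while partial bonding would already be significant.

Each of these items needs its own check. How close do C8 and C5 come at the saddle point? The calculation takes this bond to a C8-C5 distance of 1.51 Å at the product end of the path, and on its way it passes a C8-C5 distance of 2.16 Å at the transition state. The forecast of 2.20 Å for C8-C5 proved 0.04 Å too long, which counts as a hit. What about the carbon-oxygen bond? The optimised path brings it to an O2-C1 distance of 1.37 Å at the product end of the path, by way of an O2-C1 distance of 2.15 Å at the transition state. The forecast of 2.35 Å for O2-C1 proved 0.20 Å too long. The reacting atoms form a ring of five atoms at the transition state. How many stages does the path need? Along the path the bonds change in one stage.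

Now the cost, and first the terms on which it is counted: unless something else is named, barriers are counted from the separated molecules and given in electronic energy, in the gas phase, at M06-2X/def2-TZVP//B3LYP-D3(BJ)/def2-SVP. What is at stake across the whole step? The balance comes out as a reaction energy that comes to -48.5 kcal/mol between the separate, relaxed molecules of the two sides, in electronic energy at M06-2X/def2-TZVP//B3LYP-D3(BJ)/def2-SVP in the gas phase. How firm is any one figure for the height of the saddle point? Keeping the structures of the saddle point and of the minima on both sides as B3LYP-D3(BJ)/def2-SVP gave them, the barrier in electronic energy above the separated molecules in the gas phase is 5.0 kcal/mol at B3LYP-D3(BJ)/def2-SVP, 12.0 kcal/mol at B3LYP/6-31G(d), 11.4 kcal/mol at ωB97X-D/6-311+G(d,p), 13.0 kcal/mol at ωB97X-D/def2-TZVP and 12.2 kcal/mol at M06-2X/def2-TZVP. The blind forecast of 16.0 kcal/mol for the barrier in electronic energy above the separated molecules at M06-2X/def2-TZVP//B3LYP-D3(BJ)/def2-SVP in the gas phase proved 3.8 kcal/mol too high. Does a continuum medium move that height? The barrier, counted from the separated molecules, rises by 4.4 kcal/mol on the way from the gas phase into the SMD (solvation model based on density) continuum model of acetonitrile, at B3LYP-D3(BJ)/def2-SVP, in electronic energy. For toluene, the barrier, counted from the separated molecules, rises by 2.7 kcal/mol on the way from the gas phase into the SMD (solvation model based on density) continuum model of toluene, at B3LYP-D3(BJ)/def2-SVP, in electronic energy.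

Which partner feeds which? The frontier levels are the evidence to ask for, and they come as the HOMO of partner A at -5.8 eV at B3LYP-D3(BJ)/def2-SVP and the LUMO of partner A at -0.4 eV at B3LYP-D3(BJ)/def2-SVP. The other molecule brings the HOMO of partner B at -6.7 eV at B3LYP-D3(BJ)/def2-SVP and the LUMO of partner B at 0.3 eV at B3LYP-D3(BJ)/def2-SVP. The gap from the HOMO of partner A to the LUMO of partner B at B3LYP-D3(BJ)/def2-SVP, 6.1 eV, and the gap from the HOMO of partner B to the LUMO of partner A at B3LYP-D3(BJ)/def2-SVP, 6.3 eV, are about the same. Does charge then move between the partners? Charges are IAO charges and bond orders are Wiberg bond orders in the IAO basis, at B3LYP-D3(BJ)/def2-SVP. Partner A has given up 0.05 e of charge at the transition state, and partner B has taken up 0.05 e of charge at the transition state. At the oxygen end the calculation sets -0.52 e on O2 at the reactant end of the path beside -0.45 e on O2 at the transition state. At the terminal alkyne carbon it sets -0.26 e on C5 at the reactant end of the path beside -0.29 e on C5 at the transition state.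

One question remains: how far have the bonds come? The forming pair stands at C8-C5 with a bond order of 0.36 and O2-C1 with a bond order of 0.29. Among the bonds already drawn in the partners stand C8-N4 with a bond order of 1.35, C5-C1 with a bond order of 2.48 and O2-N4 with a bond order of 1.23. C8-C5 has covered 35% of the way to its product bond order, and O2-C1 has covered 27% of the way to its product bond order. On average the two forming bonds stand at 31% of their change in bond order. The blind forecast that the transition state would be central does not hold: the transition state is early.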